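I start at the reactant end, where nothing has changed yet. Two molecules lie side by side. One is `C/[N+:5]([CH2-:2])=[CH:6]/C#N`. I read it atom by atom. N5 carries the positive formal charge and a methyl group. C2 is a methylene end with the negative formal charge. C6 is drawn with a double bond to N5, and it bears a hydrogen and the cyano group. The other molecule is `C[C:7]#[C:4]C(F)(F)F`. C7 and C4 share a triple bond. C7 bears a methyl group. C4 bears the trifluoromethyl group.

Now the product, `C[N:5]1[CH2:2][C:7](C)=[C:4](C(F)(F)F)[C@H:6]1C#N`. I trace its ring: N5, C2, C7, C4, C6, and back to N5. That is a five-membered ring. I compare it with the two reactants. C6-C4 forms. C2-C7 forms. C4-C7 drops to a double bond. N5-C6 drops to a single bond. I commit to this list and move on.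

What is open? Where on the path does the transition state lie? How far have C6-C4 and C2-C7 come there? How high is the barrier? Does the path run through in one go, or does it stop on the way?

I need conventions. For the energies, the level is B3LYP-D3(BJ)/def2-SVP in the gas phase and the energies are given in electronic energy, unless something else is named; a barrier is counted from the complex of the two partners. For the bonding, bond orders are Wiberg bond orders in the IAO basis and charges are IAO charges.

I take the shape of the path at the start of the walk. In the calculation, the path runs in one stage. There is one saddle point to find, then.

I walk toward it and watch the two gaps, the one from C6 to C4 and the one from C2 to C7. I look at their lengths and at their bond orders. 32% into the stretch of the path in which the bonds change, the electronic energy at B3LYP-D3(BJ)/def2-SVP in the gas phase stands at 9.3 kcal/mol above the complex of the two partners; C6-C4 is 2.46 Å long (bond order 0.19), C2-C7 is 2.43 Å long (0.23). As for the location of the saddle point, the transition state lies at 32% of the stretch of the path in which the bonds change. Judging the place is the next task, and judged by how far the bond changes have come, the transition state is early.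

Which of the two new bonds has come further at that point? The computed bond orders answer that at the transition state, C2-C7 and C6-C4 are about equally far along.

Now the height. The climb on the path's own surface is a barrier of 9.3 kcal/mol in electronic energy above the complex of the two partners at B3LYP-D3(BJ)/def2-SVP in the gas phase. A second energy on the same geometries yields a barrier of 9.1 kcal/mol in electronic energy above the complex of the two partners at ωB97M-V/def2-TZVP//B3LYP-D3(BJ)/def2-SVP in the gas phase.

I go on past the saddle point. I want a marker for each bond on the product side. For the bond at the cyano-bearing carbon, C6-C4 reaches half of its change at 57% of the stretch of the path in which the bonds change. For the bond at the methylene end, C2-C7 reaches half of its change at 51% of that stretch.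

What remains is the product end. I look at the same two contacts again, now as ring bonds, and at the energy beside them. 99% into the stretch of the path in which the bonds change, the electronic energy at B3LYP-D3(BJ)/def2-SVP in the gas phase stands at 46.2 kcal/mol below the complex of the two partners; C6-C4 is 1.61 Å long (bond order 0.91), C2-C7 is 1.55 Å long (0.97).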